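`CC(C)(C)/[CH:4]=[CH:6]/[CH:9]=[CH2:1].N#C[C:2]#[CH:3]`

A tert-butyl group sits on C4, one end of the diene `CC(C)(C)/[CH:4]=[CH:6]/[CH:9]=[CH2:1]`, whose other end is the methylene carbon C1, and a cyano group sits on C2 of the alkyne `N#C[C:2]#[CH:3]`, whose other carbon, C3, carries a hydrogen. The reaction as drawn is `CC(C)(C)/[CH:4]=[CH:6]/[CH:9]=[CH2:1].N#C[C:2]#[CH:3]>>CC(C)(C)[C@@H:4]1[CH:6]=[CH:9][CH2:1][CH:3]=[C:2]1C#N`. The step drawn here, read from left to right, is a Diels-Alder reaction with an alkyne as the dienophile. The product `CC(C)(C)[C@@H:4]1[CH:6]=[CH:9][CH2:1][CH:3]=[C:2]1C#N` is a six-membered carbocycle with two carbon-carbon double bonds, and the cyano group stands on one of them. Two bonds form: C1-C3 joins the methylene end of the diene to the alkyne carbon that bears hydrogen, and C4-C2 joins the carbon with the tert-butyl group to the carbon with the cyano group. C1-C9 drops to a single bond, and C6-C4 drops to a single bond, while C9-C6 rises to a double bond. The triple bond C3-C2 of the alkyne stands as a double bond in the product. No pair of bonded atoms comes apart outright. C4 now carries a hydrogen, the tert-butyl group, C6 and C2, and it is drawn as a stereocentre with one defined configuration; neither reactant has a stereocentre as drawn. The comparison is of electronic energies in the gas phase; a reaction energy is the difference between the separate, relaxed molecules of the two sides; the geometries come from B3LYP-D3(BJ)/def2-SVP and stay the same at both levels. From B3LYP/def2-SVP to B3LYP-D3(BJ)/def2-SVP this step's reaction energy goes from -54.9 kcal/mol to -65.5 kcal/mol; the shift is -10.6 kcal/mol. Within the class, over 393 counted steps, the median shift is -9.3 kcal/mol, with eight of ten between -11.8 kcal/mol and -7.0 kcal/mol; this step is among those counted and lies inside that span. On a further step of the class, take 9.3 kcal/mol off its reaction energy at B3LYP/def2-SVP to estimate the one at B3LYP-D3(BJ)/def2-SVP, allowing 2.5 kcal/mol (how far that span reaches from its median); such a margin covers the move from one level to the other and says nothing of the error left at the second. For this step the rule yields -54.9 kcal/mol less 9.3 kcal/mol, that is -64.2 kcal/mol, against -65.5 kcal/mol at B3LYP-D3(BJ)/def2-SVP; the difference, 1.3 kcal/mol, is inside the margin; if the 9.3 kcal/mol is left out, the gap comes to 10.6 kcal/mol.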